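`C[C-:5]([CH:3]=[CH2:2])[N+:6](c1ccc(Br)cc1)=[CH2:1]`

Same skeleton, one group swapped on N6: what does that do to the barrier? Note to self: read the structures before anything else. The 4-bromophenyl member runs `C[C-:5]([CH:3]=[CH2:2])[N+:6](c1ccc(Br)cc1)=[CH2:1]>>C[C:5]1=[CH:3][CH2:2][CH2:1][N:6]1c1ccc(Br)cc1`, and the (trimethylsilyl)methyl member runs `C[Si](C)(C)C[N+:6]([C-:5](C)[CH:3]=[CH2:2])=[CH2:1]>>C[Si](C)(C)C[N:6]1[C:5](C)=[CH:3][CH2:2][CH2:1]1`. Each reactant has a formal plus charge on N6 and a formal minus charge on C5. N6 is double-bonded to the methylene carbon C1, and C5 carries a methyl group and a vinyl group made of C3 and C2. The two chain ends meet, and C1-C2 forms. Then N6-C1 drops to a single bond, C3-C2 drops to a single bond, and C5-C3 rises to a double bond. The product holds a five-membered ring.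

The varied group stands on N6, an atom next to C1, which gains the new bond. N6 keeps its three neighbours as drawn. Everything else in the two reactants is identical.

So, the open questions. Does the barrier change with the group on N6, and in which direction? How far has the new bond come at each transition state? Where does each step end?

What follows is electronic energy at ωB97M-V/def2-TZVP on geometries from B3LYP-D3(BJ)/def2-SVP in the gas phase, with each barrier counted from the reactant at its lowest located minimum, wherever nothing else is named. On the barrier, from the (trimethylsilyl)methyl member to the 4-bromophenyl member the barrier in electronic energy above the reactant at its lowest located minimum at ωB97M-V/def2-TZVP//B3LYP-D3(BJ)/def2-SVP in the gas phase goes down by 1.7 kcal/mol, from 11.3 kcal/mol to 9.6 kcal/mol.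

Now the transition states, beginning with C1-C2, the bond that starts at the carbon next to N6. Bond orders are Wiberg bond orders in the IAO basis, at B3LYP-D3(BJ)/def2-SVP. For this new bond, the share of its change in bond order that C1-C2 has made at the transition state of the (trimethylsilyl)methyl member, 30%, and that at the transition state of the 4-bromophenyl member, 27%, are about the same. As for the position along the path, the transition state is early in both members.

Where does each step end? The reaction energy in electronic energy between the reactant and the product, each at its lowest located minimum at ωB97M-V/def2-TZVP//B3LYP-D3(BJ)/def2-SVP in the gas phase for the (trimethylsilyl)methyl member, -43.5 kcal/mol, is higher than that for the 4-bromophenyl member, -47.7 kcal/mol.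

Final check on the two barriers, with the method that supplied the geometries: the barrier in electronic energy above the reactant at its lowest located minimum at B3LYP-D3(BJ)/def2-SVP in the gas phase for the (trimethylsilyl)methyl member, 12.9 kcal/mol, is higher than that for the 4-bromophenyl member, 11.0 kcal/mol.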